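What could the forecaster see? It had the drawn structures and the bonds that change, and it had no number of the calculation. The reaction as drawn is `O=S1(=O)CC(COC(C)=O)=C(N2C(=O)[C@H](OC)[C@H]21)C(=O)N(CC[C@]([O-:10])([NH2+:4]CCC)OC)C.c1[c:6](=[O:1])[nH:9]ccc1>>CCC[NH:4][C@](OC)(CCN(C)C(C1=C(COC(=O)C)CS(=O)([C@H]2N1C([C@@H]2OC)=O)=O)=O)[OH:10].[n:9]1[c:6]([OH:1])cccc1`. The drawing shows a proton relay by way of 2-pyridone that turns a zwitterionic tetrahedral adduct into the neutral form. The left side shows N4 with a formal positive charge and O10 with a formal negative charge, both on one tetrahedral carbon. On the right, O10-H9 and H4-O1 form, while N4-H4 and N9-H9 break.

What can be reasoned from that alone? The forecaster reasoned that separated charges on neighbouring atoms would be very poorly stabilised in the gas phase. It thought the reactant should sit high in energy and in a shallow basin. The forecaster inferred a barrier from that reasoning. The alkoxide was thought to be a far stronger base than the pyridone nitrogen anion. The forecaster pictured H9 near the middle between N9 and O10 in the transition state, slightly toward O10. The forecaster argued that oxygen would bind the proton more tightly and that the collapse of charge would drive this motion.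

Before any number can be weighed, its origin has to be known. Energies and structures are those of a neural network potential named OrbMol v2. The scale is gas-phase electronic energy, from the minimum at the start of the path; in that minimum the molecules lie together as one complex.

What is the barrier? The calculation arrives at a barrier that comes to 4.9 kcal/mol. The blind guess of 3.0 kcal/mol for the barrier proved 1.9 kcal/mol too low. The barrier counts from a single conformer and arrangement of the partners, and a lower one is not ruled out.

How do the two sides compare in energy? Here the computed step shows a reaction energy that comes to -3.0 kcal/mol between the path's two minima, the products lying together as one complex.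

The next thing to establish is where the two protons stand at the saddle point. What is there to say about H4? The reactant has N4-H4 at 1.04 Å in the path's first minimum, and the saddle point has N4-H4 at 1.12 Å in the transition structure. On the other side of this proton, the saddle point has H4-O1 measuring 1.44 Å at the saddle, and the product has an H4-O1 length of 1.00 Å at the end of the path. Distances alone leave open how much of each bond remains. Wiberg bond orders were computed with GFN2-xTB. For H4 the transition state shows a bond order of 0.66 for N4-H4 at the transition state and a bond order of 0.22 for H4-O1. The same structure gives a bond order of 1.37 for O1-C6.

Now the other proton, H9, which is the subject of the forecast lengths. N4-H4 at the transition state, 1.12 Å, is shorter than N9-H9, 1.33 Å. Its two bonds at the transition state carry a bond order of 0.38 for N9-H9 in the transition structure and a bond order of 0.49 for O10-H9. What about the bond that breaks? The reactant has N9-H9 measuring 1.04 Å in the path's first minimum, and the computed saddle point shows N9-H9 of length 1.33 Å in the transition structure. The guess of 1.28 Å for N9-H9 proved 0.05 Å too short. What about the bond that forms? The product has an O10-H9 length of 0.99 Å at the end of the path, and the saddle point has an O10-H9 separation of 1.17 Å in the transition structure. The forecast of 1.20 Å for O10-H9 proved 0.03 Å too long. The potential imitates ωB97M-V in def2-TZVPD. One shift fitted to DFT on related steps lowered the energy of the saddle point by three tenths of a kcal/mol. Zero-point energy is missing from the electronic energies, while a hydrogen moves in this step.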